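Good morning, everyone. We begin with the ring of atoms in which the bonds change, and to find that ring you need the reaction as drawn: `CS[C:4](=[S:8])[O:5][C@H:3]1CCC[CH2:7]1>>CS[C:4]([SH:8])=[O:5].C1C[CH:3]=[CH:7]C1`. As drawn, from left to right, this step is a Chugaev elimination.

What do you have on the left? The reactant is `CS[C:4](=[S:8])[O:5][CH:3]1CCC[CH2:7]1`, a cyclopentane ring that carries one oxygen substituent. That oxygen, O5, links the ring to a thiocarbonyl carbon, C4. On C4 you find three things: O5, the doubly bonded sulfur S8 and a methylthio group. What stands on the right? There are two molecules. One is `CS[C:4](=[O:5])[SH:8]`, in which C4 carries a doubly bonded oxygen, the methylthio group and S8 with a hydrogen on it. The other is the alkene `C1=CCCC1`, cyclopentene.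

Now the ring. At the saddle point the reacting atoms form a ring of six atoms. Walk around it with me: H7, C7, C3, O5, C4, S8 and back to H7. Which bonds form and which break? H7-S8 forms, so the hydrogen ends up on sulfur. H7-C7 breaks. C3-O5 breaks as well, so the oxygen leaves the five-carbon ring. That makes one new bond and two lost ones. And the other three links of the ring? C7-C3 rises to a double bond, O5-C4 rises to a double bond, and C4-S8 drops to a single bond.

What do the reacting atoms bear? C3 is a ring carbon with O5 and one hydrogen on it, and it has a ring carbon on each side, one of which is C7. C7 is a ring methylene carbon: it bears H7 and a second hydrogen, and its other ring neighbour is a further methylene. The cyclopentane ring has five carbons, C3 and C7 among them, and apart from O5 it bears no substituent. In the reactant S8 is bonded to C4 alone. The methylthio group stands on C4 on both sides of the arrow.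

How far a bond has come means the share that it has made of its change in Wiberg bond order between the path's two ends; energies are electronic, at B3LYP-D3(BJ)/def2-SVP, in the gas phase, counted from the minimum at the reactant end of the path. The step has a barrier of 29.6 kcal/mol and a reaction energy of +8.0 kcal/mol. The saddle point in numbers: H7-S8 1.82 Å (bond order 0.31), H7-C7 1.24 Å (bond order 0.58) and C3-O5 2.17 Å (bond order 0.24). The 42 steps of its class, computed alike, have a median of 45% for how far the three forming and breaking bonds have come at the saddle point, and eight of ten lie between 40% and 50%; here it is 48% on the mean: this step lies inside that span. Up to a reaction energy of +2.6 kcal/mol, their median, these steps make up the half with the lower reaction energies, with saddle points at a median of 41%; the other half at 48%: in this class the bonds have come less far at the saddle points of the steps with the lower reaction energies; this step is of the half with the higher reaction energies. Three classes, computed alike and ordered by their median reaction energies, each with that median and, behind it, the median of how far the bonds have come at its saddle points: a 1,3-dipolar cycloaddition of a nitrile ylide to an alkyne, 46 steps: -91.5 kcal/mol, 16%; a [2+2] cycloaddition of two ketenes to a cyclobutane-1,3-dione, 68 steps: -27.8 kcal/mol, 39%; this step's class, 42 steps: +2.6 kcal/mol, 45%. In this step's class the bonds have come within 5 points of the class's median in eight of ten or more of the steps: so much to allow for on a next step of the class; less far the lower that next step's reaction energy.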